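Look at what the forecaster could see, and what it could not. It had the structures, the bonds that change, the level and the medium. It had no number from the calculation: no energy, no length, no bond order. You sit in the same seat now, so start from the reaction as drawn: `C[O:9][CH3:4].[H]/[N:5]=[C:1](\C)OC>>CO[C:1](C)([NH:5][CH3:4])[O:9]C`.

Partner A is `C[O:9][CH3:4]`, which bears C4 and O9, and partner B is `[H]/[N:5]=[C:1](\C)OC`, which bears C1 and N5. What can you read off the drawing? In partner A, the oxygen O9 carries two methyl groups, and C4 is one of them. In partner B, C1 carries a methyl group and a methoxy group and is double-bonded to N5, which carries a hydrogen. In the product, C1 bears two methoxy groups, a methyl group and the nitrogen N5, and N5 now carries C4 as its methyl group. So two bonds form, N5-C4 and C1-O9, and one breaks, C4-O9, while C1-N5 drops to a single bond. The four atoms C1, N5, C4 and O9 make up the ring of the transition state.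

How would you reason from here? The forecaster pictured the methyl carbon C4 passing between two heteroatoms. It reasoned that a saturated carbon would reach such an arrangement only reluctantly. It also judged that the ether oxygen would be a poor nucleophile toward C1. The forecaster concluded that the barrier would lie above what ionic pathways would give.

What about the shape of the saddle point? The forecaster reasoned that C1-O9 should be fairly advanced because the nitrogen would need enough basicity to capture the methyl group. It pictured C4 roughly midway between O9 and N5. The forecaster assumed that N5-C4 would have the length usual for a bond forming in such a bridge. The forecaster concluded that the transition state would be central because the bond to C1 would be substantial while the methyl group would be only partly moved.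

Now open the calculation. The path has a single stage. Take the new carbon-nitrogen bond. The optimised structures have an N5-C4 distance of 1.45 Å at the product end of the path and an N5-C4 distance of 2.20 Å at the transition state. The forecast of 2.05 Å for N5-C4 was 0.15 Å too short, which counts as a hit. Turn to the new carbon-oxygen bond. Here the computed geometry has a C1-O9 distance of 1.42 Å at the product end of the path and a C1-O9 distance of 1.66 Å at the transition state. The forecast of 1.80 Å for C1-O9 was 0.14 Å too long, which counts as a hit. And the bond that has to go? For C4-O9 you start from a C4-O9 distance of 1.40 Å at the reactant end of the path and arrive at a C4-O9 distance of 1.95 Å at the transition state.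

By bond order is meant the Wiberg bond order in the IAO basis, by charge the IAO charge, at B3LYP-D3(BJ)/def2-SVP. With those terms fixed, how far have the bonds come? The saddle point carries N5-C4 with a bond order of 0.45 at the transition state, C1-O9 with a bond order of 0.57 and C4-O9 with a bond order of 0.45, and beside them stands C1-N5 with a bond order of 1.29. N5-C4 stands at 44% of its change in bond order, while C1-O9 stands at 62% of its change in bond order. C4-O9 stands at 55% of its change in bond order. On average the three forming and breaking bonds stand at 54% of their change in bond order, and the calculation adds a synchronicity of 0.91 at the transition state. On the look of the saddle point, the blind forecast that the transition state would be central holds: the transition state is central.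

Does any charge pass between the partners? Partner A has given up 0.05 e of charge at the transition state, and partner B has taken up 0.05 e of charge at the transition state. What of the frontier orbitals? You find the HOMO of partner A at -7.0 eV at B3LYP-D3(BJ)/def2-SVP and the LUMO of partner B at 0.8 eV at B3LYP-D3(BJ)/def2-SVP. The gap from the HOMO of partner A to the LUMO of partner B at B3LYP-D3(BJ)/def2-SVP, 7.8 eV, is smaller than the gap from the HOMO of partner B to the LUMO of partner A at B3LYP-D3(BJ)/def2-SVP, 8.8 eV.

Now to the energy: the level is ωB97M-V/def2-TZVP//B3LYP-D3(BJ)/def2-SVP in the gas phase and the energies are given in electronic energy, unless something else is named; a barrier is counted from the complex of the two partners. Where do the two ends of the path stand? Between them lies a reaction energy in electronic energy between the minima at the two ends of the path at ωB97M-V/def2-TZVP//B3LYP-D3(BJ)/def2-SVP in the gas phase that comes to -5.2 kcal/mol. Now split the climb by partner: the 62.1 kcal/mol of electronic energy to distort partner A, the 19.1 kcal/mol of electronic energy to distort partner B and the electronic interaction energy of -7.0 kcal/mol between them add up to the barrier of 74.2 kcal/mol in electronic energy above the separated molecules at B3LYP-D3(BJ)/def2-SVP in the gas phase. One barrier remains, the one counted from the complex. The calculation arrives at a barrier in electronic energy above the complex of the two partners at ωB97M-V/def2-TZVP//B3LYP-D3(BJ)/def2-SVP in the gas phase that comes to 83.5 kcal/mol. The blind forecast of 54.0 kcal/mol for the barrier in electronic energy above the complex of the two partners at ωB97M-V/def2-TZVP//B3LYP-D3(BJ)/def2-SVP in the gas phase was 29.5 kcal/mol too low.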